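Here is the step, and you start with the groups on its reacting atoms: `O=[C:8]=[CH:4]F.C1CO[CH:6]=[CH:5]C1>>O=[C:8]1[C@H:4](F)[C@H:5]2CCCO[C@@H:6]12`. The step drawn here, read from left to right, is a [2+2] cycloaddition of a ketene with an alkene to a cyclobutanone.

What sits on the ketene `O=[C:8]=[CH:4]F`? C4 carries a fluorine and a hydrogen, and C8 carries the oxygen as a carbonyl group, with a double bond to C4 as well. And the other partner, `[CH:5]1=[CH:6]OCCC1`? It is a six-membered ring holding one oxygen and one double bond. That double bond runs between C6 and C5. C6 bears the ring oxygen and a hydrogen, and C5 bears a hydrogen and a methylene group of the ring.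

Which bonds are new on the product side? C4-C5 forms and C8-C6 forms. C4-C8 drops to a single bond, and C6-C5 drops to a single bond. What do you get? The product `O=[C:8]1[C@H:4](F)[C@H:5]2CCCO[C@@H:6]12` is one molecule with two fused rings: a four-membered ring with the ketone, and the six-membered ring with its oxygen. The two rings share C6-C5. C8, the carbonyl carbon, now has the fluorine-bearing C4 on one side and the oxygen-bearing C6 on the other. The drawing gives C4, C5 and C6 each a defined configuration.

All energies are electronic energies in the gas phase; reaction energies are differences between the separate, relaxed molecules of the two sides; one set of geometries, optimised at B3LYP-D3(BJ)/def2-SVP, serves both levels. At M06-2X/def2-TZVP this step's reaction energy is -32.5 kcal/mol; at ωB97M-V/def2-TZVP it is -35.1 kcal/mol: a shift of -2.6 kcal/mol. Over 85 counted steps of this class, the shift has a median of -2.9 kcal/mol, eight of ten from -3.6 kcal/mol to -2.5 kcal/mol; this step, one of those counted, lies inside that span. With a further step of this class in hand, its reaction energy at M06-2X/def2-TZVP less 2.9 kcal/mol stands for the one at ωB97M-V/def2-TZVP, give or take 0.7 kcal/mol (how far that span reaches from its median); it is the shift's spread that the margin measures: how near either level comes to the true value is another matter. This step by the rule: -32.5 kcal/mol less 2.9 kcal/mol comes to -35.4 kcal/mol, where ωB97M-V/def2-TZVP gives -35.1 kcal/mol, a gap of 0.3 kcal/mol, inside the margin.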